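The forecaster's first thought would be a carbon shift that contracts a ring. I follow that thought, step by step, before I let any number in.

I read the drawing for myself. The reactant is `O=[C:4]1[N:9]=[CH:1]O[CH2:7]1`, a five-membered ring. The product is `O=[C:4]=[N:9][CH:1]1O[CH2:7]1`, a three-membered ring with a side group on C1. C7 is the ring methylene. C7-C4 breaks. C7-C1 forms. C7 keeps its ring oxygen throughout, and that oxygen also stays on C1. C4 ends bonded only to its own oxygen and to N9. That much I can commit to from the structures.

Now the forecaster's reasoning. The forecaster pictured C7 bridging between its old partner and its new one at the saddle point. It reasoned that the departing fragment would be stabilised as a cumulated group, and that this would repay only part of the cost of cutting a carbon-carbon bond. The forecaster thought the small oxygen ring would be costly to build. It reasoned that the conjugation of the reactant would be lost for good. The forecaster concluded that the product should lie above the reactant. An uphill migration of this kind should, to the forecaster, have a barrier beyond that of ordinary pericyclic steps. The forecaster inferred that the transition state would look like the product. It expected the breaking contact to be stretched past a single bond, and it expected the forming contact to be the shorter of the two. The forecaster assumed a late saddle point.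

That is the forecast. I move on to the calculation.

Geometry comes before energy. At the saddle point the reacting atoms close a ring of four atoms, and the path has a single stage. I take the forming bond as my starting question. The optimised saddle point has C7-C1 at 1.87 Å at the transition state. For this contact, the forecast of 1.95 Å for C7-C1 was 0.08 Å too long, which counts as a hit. For scale, the finished ring shows C7-C1 at 1.47 Å at the product end of the path.

Next the breaking bond. It starts with C7-C4 at 1.54 Å at the reactant end of the path. The computed saddle point shows C7-C4 at 2.13 Å at the transition state. The forecast of 2.10 Å for C7-C4 was 0.03 Å too short, which counts as a hit.

Lengths are settled. Now the energy, and I need a convention for it. Here barriers are counted from the minimum at the reactant end of the path; unless something else is named they are given in electronic energy, in the gas phase, at ωB97M-V/def2-TZVP//B3LYP-D3(BJ)/def2-SVP. How high is the climb? I check the spread over methods in one go: on the geometries optimised at B3LYP-D3(BJ)/def2-SVP, the saddle point's and those of the minima on both sides, the barrier in electronic energy above the minimum at the reactant end of the path in the gas phase comes to 83.8 kcal/mol at B3LYP-D3(BJ)/def2-SVP, 83.2 kcal/mol at M06-2X/def2-TZVP and 84.0 kcal/mol at ωB97M-V/def2-TZVP. On the height of the climb, the blind forecast of 52.0 kcal/mol for the barrier in electronic energy above the minimum at the reactant end of the path at ωB97M-V/def2-TZVP//B3LYP-D3(BJ)/def2-SVP in the gas phase was 32.0 kcal/mol too low. The far end of the path is the next item. The calculation finds a reaction energy in electronic energy between the minima at the two ends of the path at ωB97M-V/def2-TZVP//B3LYP-D3(BJ)/def2-SVP in the gas phase that comes to 21.5 kcal/mol.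

What remains is how far along the saddle point sits. I need bond orders for that, so I fix what they mean: charges are IAO charges and bond orders are Wiberg bond orders in the IAO basis, at B3LYP-D3(BJ)/def2-SVP. I take the bonds one at a time. For the forming bond, C7-C1 has made 46% of its change in bond order at the transition state. For the breaking bond, C7-C4 has made 69% of its change in bond order. Pooling them, the two forming and breaking bonds have made 58% of their change in bond order on average. The two ring bonds to N9 change as well, with a C4-N9 bond order of 1.51 and a C1-N9 bond order of 1.19. The same analysis yields a synchronicity of 0.80 at the transition state. As to where on the path this lies, the blind forecast that the transition state would be late does not hold: the saddle point is central.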